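`CNC(=O)[CH2:1][CH2:6][Se@:7](C)=[O:5]`

The bonds H1-O5, H1-C1 and C6-Se7 are the ones at stake in `CNC(=O)[CH2:1][CH2:6][Se@:7](C)=[O:5]>>CNC(=O)[CH:1]=[CH2:6].C[Se:7][OH:5]`.

As drawn, from left to right, this step is a selenoxide syn elimination.

What stands on the left? One molecule, `CNC(=O)[CH2:1][CH2:6][Se@:7](C)=[O:5]`, an amide with a two-carbon chain that ends at selenium. C1 stands next to the amide carbonyl and carries H1. C6 is bonded to Se7, which bears a methyl group and O5, drawn doubly bonded, and is a stereocentre as drawn.

What stands on the right? Two molecules. One is `[CH2:6]=[CH:1]C(=O)NC`, an unsaturated amide with a terminal methylene group at C6. The other is `C[Se:7][OH:5]`, a selenenic acid, in which O5 is singly bonded to Se7 and carries the former H1. Se7 is no stereocentre on this side.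

Which bonds are gone, and which are new? H1-C1 breaks, and C6-Se7 breaks. H1-O5 forms, and H1 now stands on oxygen where it stood on carbon. C1-C6 rises to a double bond.

In this class one molecule becomes two; the two reaction energies told here are taken between the separate, relaxed molecules of the two sides, as the product side's energy less the reactant side's; everything here is at B3LYP-D3(BJ)/def2-SVP in the gas phase, the geometries and harmonic frequencies too; free energies are for ideal gases at 298.15 K, each species at 1 atm.

This step has an electronic reaction energy of 7.3 kcal/mol; in free energy it stands at -7.5 kcal/mol: a correction of -14.8 kcal/mol.

The entropy term alone comes to -12.9 kcal/mol: two molecules move and turn freely where one did, and what was vibration is now free motion; the rest of the correction, -1.9 kcal/mol, is zero-point energy and thermal enthalpy.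

Over all 8,144 computed steps in which one molecule becomes two, whatever their class, none larger than 24 non-hydrogen atoms, the median of the corrections is -15.1 kcal/mol and four in five fall between -17.1 kcal/mol and -13.3 kcal/mol; without a class to go by, the estimate is the electronic reaction energy less 15.1 kcal/mol, give or take 2.0 kcal/mol. The margin is too narrow for some kinds of splitting, though, which take off about 18 kcal/mol.

For the 106 steps counted in this class alone the correction has a median of -15.1 kcal/mol and spans -16.4 kcal/mol to -14.1 kcal/mol in four cases of five; the step told here stands inside that range.

The reaction energy in free energy of a further step of this class is estimated by its electronic reaction energy less 15.1 kcal/mol, the margin being 1.3 kcal/mol, as far as that range reaches from the median; such a margin covers the correction alone and says nothing of how accurate either reaction energy is.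

This step by the coarser rule: -7.8 kcal/mol, against -7.5 kcal/mol from the calculation, a gap of 0.3 kcal/mol, inside that rule's margin of 2.0 kcal/mol.

Worked with the class's median, 7.3 kcal/mol less 15.1 kcal/mol comes to -7.8 kcal/mol, 0.3 kcal/mol from the computed -7.5 kcal/mol, inside the class's margin of 1.3 kcal/mol; the two estimates are equally close.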